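The bonds that have to be made and broken are read from the labels of `C[Se@:6](=[O:7])[CH2:5][CH2:3]C#N>>C[Se:6][OH:7].N#C[CH:3]=[CH2:5]`. The step drawn here, read from left to right, is a selenoxide syn elimination. One bond forms, H3-O7, and two break, H3-C3 and C5-Se6. Two further bonds change in order: C3-C5 rises to a double bond, and Se6-O7 drops to a single bond. The reactant `C[Se@:6](=[O:7])[CH2:5][CH2:3]C#N` is one neutral molecule, a three-carbon chain with a cyano group at one end and selenium at the other. Se6 bears three groups as drawn: a methyl group, the doubly bonded oxygen O7 and the methylene carbon C5. The drawing marks Se6 as a stereocentre. C5 bears two hydrogens and is joined to C3. C3 bears the cyano group and two hydrogens, and one of these two is H3. In the reactant, H3 and O7 are linked through C3, C5 and Se6. The methyl group on Se6, the cyano group on C3 and the unnamed hydrogens on C3 and C5 take part in none of the bond changes. All five changes belong to the same step, and at the saddle point the reacting atoms form a ring of five atoms: C3, C5, Se6, O7 and H3. The step gives two neutral molecules. New in `C[Se:6][OH:7]` is the hydroxyl group on selenium: Se6 now bears the methyl group and O7, O7 bears the former H3, and no stereocentre is marked. New in `[CH2:5]=[CH:3]C#N` is the carbon-carbon double bond, with the cyano group and one hydrogen on C3 and two hydrogens on C5. In this class one molecule passes through the saddle point; level, geometries and harmonic frequencies: B3LYP-D3(BJ)/def2-SVP, gas phase; both barriers count from the reactant at its lowest located minimum. Zero-point energy is what a molecule's vibrations keep at absolute zero; a barrier takes in its change from starting point to saddle point. 13.4 kcal/mol in electronic energy, 10.1 kcal/mol with zero-point energy: a correction of -3.3 kcal/mol. 69 reactions of the class are counted: their median correction is -3.6 kcal/mol, and four of five run from -3.9 kcal/mol to -3.3 kcal/mol. What to try on a further reaction of the class: take off 3.6 kcal/mol, allow a margin of 0.3 kcal/mol; at least four cases in five stayed inside that. What the median correction gives here, 9.8 kcal/mol, misses the computed 10.1 kcal/mol by 0.3 kcal/mol: inside the margin.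

How often such an estimate holds was counted on some computed cases of the class; for further cases it may hold less often.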